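`COC(OC)[C@@:9]1(C)[CH2:4][N:6](C)[C:3]1=O`

C9, a ring carbon of the reactant, carries a methyl group and a dimethoxymethyl group; N6 carries a methyl group, C3 carries the carbonyl oxygen, and C4 is a methylene carbon. The step is drawn as `COC(OC)[C@@:9]1(C)[CH2:4][N:6](C)[C:3]1=O>>COC(OC)[C:9](C)=[CH2:4].C[N:6]=[C:3]=O`. As drawn, from left to right, this step is a [2+2] cycloreversion of a beta-lactam to an alkene and an isocyanate. The reactant `COC(OC)[C@@:9]1(C)[CH2:4][N:6](C)[C:3]1=O` is one molecule built on a four-membered ring of three carbons and one nitrogen, with the amide unit inside the ring. Its C9 has four different substituents and is drawn with a set configuration; the alkene on the product side carries a double bond at that carbon, and the stereocentre is gone. The product side holds two molecules. One is the alkene `[CH2:4]=[C:9](C)C(OC)OC`, with its methylene end at C4. The other is methyl isocyanate, `C[N:6]=[C:3]=O`, which carries N6 and C3 away from the old ring. Two ring bonds are gone on the product side, and they are opposite edges of the ring: C9-C3 breaks, and C4-N6 breaks. The atoms of the two remaining edges stay linked, and these links change in kind: C9-C4 rises to a double bond, and N6-C3 rises to a double bond. The class is one in which one molecule becomes two; both reaction energies are differences between the separate, relaxed molecules of the two sides, product side less reactant side; geometries, harmonic frequencies and energies are all computed at B3LYP-D3(BJ)/def2-SVP in the gas phase; 298.15 K, every species an ideal gas at 1 atm; the entropy term means minus the temperature times the entropy of the product side less that of the reactant side, so lost entropy shows as a plus. In electronic energy the reaction energy is 19.8 kcal/mol, in free energy 2.2 kcal/mol: this step's correction comes to -17.6 kcal/mol. One molecule ends as two, so vibration has turned into free motion: the entropy term alone comes to -14.9 kcal/mol; the remaining -2.7 kcal/mol of the correction comes from zero-point energy and thermal enthalpy. For the 8,900 computed steps of whatever class in which one molecule becomes two, the largest with 27 non-hydrogen atoms, the median of the corrections is -15.2 kcal/mol and four in five fall between -17.1 kcal/mol and -13.4 kcal/mol; without a class to go by, the rule by the count of molecules gives the estimate: the electronic reaction energy less 15.2 kcal/mol, with a margin of 1.9 kcal/mol. The margin is too narrow for some kinds of splitting, though, which take off about 18 kcal/mol. Within the class, over 46 counted steps, the correction has its median at -16.8 kcal/mol; -17.9 kcal/mol to -16.2 kcal/mol holds four of five; this step's own correction lies inside that range. On a further step of the class the estimate of the reaction energy in free energy is its electronic reaction energy less 16.8 kcal/mol, with a margin of 1.1 kcal/mol, that range's farthest reach from its median, which covers at least four in five of the counted steps; what the margin covers is the correction's spread, not the error of a reaction energy. The rule by the count of molecules, worked on this step, gives 4.6 kcal/mol where the calculation has 2.2 kcal/mol: 2.4 kcal/mol apart, outside that rule's margin of 1.9 kcal/mol. By the class's median, 19.8 kcal/mol less 16.8 kcal/mol, the estimate for this step is 3.0 kcal/mol: a gap of 0.8 kcal/mol to the computed 2.2 kcal/mol, inside the class's margin of 1.1 kcal/mol; the nearer estimate is the class's.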